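Student: How high is the barrier for closing `C/[N:4]=[C:5](\C)[N:6]=[C:8]=O` into the bicycle `CN1N2C(=O)[C@@]12C`, and what does the transition state look like?

Let us start where a forecaster started who saw only the drawn structures. The forecaster thought of the four-atom chain N4, C5, N6, C8 contracting into a cage of two fused three-membered rings. Nothing leaves the molecule. Two bonds are made: C5-C8 forms, and N6-N4 forms. The two small rings share the C5-N6 edge, and the carbonyl group stays on C8.

The forecaster reasoned that the open chain would be a comfortable arrangement of double bonds. It reasoned that the product would give up two pi bonds for two sigma bonds inside very small rings, and that the step should therefore cost a great deal of energy. From that cost it inferred that the transition state should look like the product. The forecaster pictured both new bonds as already fairly short there. Between the two, the forecaster argued that the contact of the two nitrogen atoms should be the one closer to its final length. It thought that the carbon-carbon bond would close more gradually because the isocyanate carbon would have to rehybridize. On the height, the forecaster expected a barrier beyond what cycloadditions usually demand.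

Now to the calculation, geometry before energy. In the labelled form the reaction is `C/[N:4]=[C:5](\C)[N:6]=[C:8]=O>>C[N:4]1[N:6]2[C:8](=O)[C@:5]21C`, and the reacting atoms form a ring of four atoms at the transition state. The calculation gives lengths of 1.52 Å for C5-C8 and 2.01 Å for N6-N4 at the transition state. For reference, the product minimum has C5-C8 measuring 1.46 Å at the product end of the path and N6-N4 measuring 1.53 Å. So the guess that N6-N4 would be the bond closer to its final length does not hold: C5-C8 is the closer one.

Lengths are one way to look at a bond, bond orders another. A word on definitions: charges are IAO charges and bond orders are Wiberg bond orders in the IAO basis, at B3LYP-D3(BJ)/def2-SVP. The saddle point shows a C5-C8 bond order of 0.81 at the transition state and an N6-N4 bond order of 0.47. Counted as progress, C5-C8 has made 84% of its change in bond order, and N6-N4 has made 50% of its change in bond order. The shared edge of the two rings is also affected, with a C5-N6 bond order of 0.57. As for the shape of the path, the path runs in one stage.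

Then your question about the height. The convention comes before the number: unless something else is named, an energy here is an electronic energy at ωB97M-V/def2-TZVP on geometries from B3LYP-D3(BJ)/def2-SVP in the gas phase, and a barrier is counted from the minimum at the reactant end of the path. The calculation gives a barrier of 89.3 kcal/mol in electronic energy above the minimum at the reactant end of the path at ωB97M-V/def2-TZVP//B3LYP-D3(BJ)/def2-SVP in the gas phase. For the whole step it gives a reaction energy of 74.2 kcal/mol in electronic energy between the minima at the two ends of the path at ωB97M-V/def2-TZVP//B3LYP-D3(BJ)/def2-SVP in the gas phase.

With these numbers in hand we can go through the guesses one at a time. On the height: the blind forecast of 58.0 kcal/mol for the barrier in electronic energy above the minimum at the reactant end of the path at ωB97M-V/def2-TZVP//B3LYP-D3(BJ)/def2-SVP in the gas phase came out 31.3 kcal/mol too low. On the carbon-carbon distance: the blind forecast of 1.95 Å for C5-C8 at the transition state came out 0.43 Å too long. On the distance between the two nitrogen atoms: the forecast of 1.72 Å for N6-N4 came out 0.29 Å too short. On where the saddle point lies along the path: the blind forecast that the transition state would be late holds: the transition state is late.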